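Start with what sits on the atoms that will react. Here is the ring, `[cH:11]1[cH:2][n:1][n:5][cH:6][n:4]1`. You can read off that C6 stands between two nitrogens, N5 and N4, and that C2 has N1 on one side and the ring carbon C11 on the other. Each of these two carbons carries one hydrogen. Now the alkene, `C/[CH:8]=[CH:3]/CO`. Its carbon C8 bears a methyl group, and its carbon C3 bears a hydroxymethyl group. The step as drawn is `[cH:11]1[cH:2][n:1][n:5][cH:6][n:4]1.C/[CH:8]=[CH:3]/CO>>C[C@@H:8]1[C@H:2]2[CH:11]=[N:4][C@H:6]([N:5]=[N:1]2)[C@H:3]1CO`. The step drawn here, read from left to right, is a Diels-Alder reaction of an azine with an alkene.

What changes? Two bonds form, C2-C8 and C6-C3, and C8-C3 drops to a single bond. In the drawn adduct, N1-N5 and C11-N4 are double bonds.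

What would one expect from these structures alone? The forecaster reasoned that nothing would be lost in this step, so one transition state with no intermediate should carry it. With two ring nitrogens beside it, C6 should be the most electron-deficient carbon, and C2 should be less electrophilic. The forecaster thought the methyl group on C8 would push electron density toward C3, and that C3 would then be the better nucleophilic end. Pairing those two ends, C6-C3 should run ahead of C2-C8 along the path. The forecaster argued that an alkene with only weak alkyl-type substituents would pair weakly with the ring, and it reasoned that the climb would reflect that weak pairing. The forecaster pictured both termini moderately pyramidalized at the transition state, so that state should lie midway between the two ends of the path.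

Now follow the path yourself. For everything that comes next, what follows is electronic energy at B3LYP-D3(BJ)/def2-SVP in the gas phase, with each barrier counted from the complex of the two partners, wherever nothing else is named. The bond orders are of Wiberg's kind, in the IAO basis.

Where does the transition state lie? The transition state comes at 55% of the stretch of the path in which the bonds change. Look at C2-C8 and C6-C3 there: the point at 55% of the stretch of the path in which the bonds change has an electronic energy at B3LYP-D3(BJ)/def2-SVP in the gas phase of 23.3 kcal/mol above the complex of the two partners, with 2.16 Å for C2-C8 (bond order 0.39), 2.09 Å for C6-C3 (0.42).

How far have the forming bonds come at that point? The blind forecast that the transition state would be central holds: at the transition state the two forming bonds stand, on average, at 44% of their change in bond order; under 40% counts as early and over 60% as late, so it is central; the per cent of the stretch measures something else, the place on the way.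

Do C6-C3 and C2-C8 change together, or one after the other? The blind forecast that C6-C3 would change before C2-C8 along the path stays open: the calculation does not settle it.

And how many stages does the path have? The forecast that the path would run in one stage holds: the path runs in one stage.

How high is the barrier? The calculation gives a barrier of 24.7 kcal/mol in electronic energy above the complex of the two partners at ωB97M-V/def2-TZVP//B3LYP-D3(BJ)/def2-SVP in the gas phase, beside a barrier of 23.3 kcal/mol in electronic energy above the complex of the two partners at B3LYP-D3(BJ)/def2-SVP in the gas phase. The blind forecast of 27.0 kcal/mol for the barrier in electronic energy above the complex of the two partners at B3LYP-D3(BJ)/def2-SVP in the gas phase was 3.7 kcal/mol too high.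

Keep your eye on C2-C8 and C6-C3 for the next stop: the point at 95% of the stretch of the path in which the bonds change has an electronic energy at B3LYP-D3(BJ)/def2-SVP in the gas phase of 1.6 kcal/mol above the complex of the two partners, with 1.74 Å for C2-C8 (bond order 0.84), 1.67 Å for C6-C3 (0.87). The path goes on beyond the point at 95% of that stretch: the energy there is still 7.2 kcal/mol above the minimum at the product end of the path. The step as a whole has a reaction energy of -5.6 kcal/mol in electronic energy between the minima at the two ends of the path at B3LYP-D3(BJ)/def2-SVP in the gas phase. For steps of this kind the more reliable ωB97M-V/def2-TZVP puts the reaction energy about 6 kcal/mol lower than B3LYP-D3(BJ)/def2-SVP does, which would make it about -12 kcal/mol for this step.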